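What could the forecaster see? Only the drawn structures, the list of bonds that change, and the question. It saw no energy and no geometry. I start from the same place.

I name the molecules before anything else: partner A is `[H]/N=C(/C[C-:4]=[NH2+:1])C(C)=O`, which bears N1 and C4, and partner B is `[CH2:2]=O`, which bears C2 and H2. In the drawing C4 bears a negative formal charge and N1 a positive one, and a double bond joins them. A methylene group separates C4 from the imine carbon, which also carries the acetyl group. The product has C4 with four single bonds. C4-H2 forms. C4-C2 forms. C2-H2 breaks. The three reacting atoms make a ring of three at the transition state.

Now the forecast. The forecaster pictured C4 as a carbene carbon with a filled lone pair, stabilised by the amino nitrogen. It reasoned that C4 would be strongly nucleophilic and would attack C2. The forecaster thought that H2 would then be pushed over toward C4 as the triangle closes. It expected a barrier that would be low but not negligible. The cost should come from bending H2 out of the carbonyl plane and from lost amino conjugation at C4. The forecaster expected that C2-H2 would be stretched yet clearly still present at the saddle point. It guessed that C4-C2 would be roughly midway to a bond there. The forecaster reasoned that the bond orders would change by like fractions on both sides, so the transition state should sit in the middle of the path.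

I turn to the geometry that the calculation gives. The saddle point shows 1.21 Å for C4-H2 and 2.38 Å for C4-C2 and 1.54 Å for C2-H2 at the transition state. For scale, I note C2-H2 measuring 1.11 Å at the reactant end of the path and C4-C2 measuring 1.53 Å at the product end of the path.

How far has each bond come? A convention comes in here: the bond orders are of Wiberg's kind, in the IAO basis and the charges are IAO charges, at B3LYP-D3(BJ)/def2-SVP. The calculation gives a bond order of 0.65 for C4-H2 at the transition state, a bond order of 0.37 for C4-C2 and a bond order of 0.27 for C2-H2. As for the sequence, along the path C2-H2 changes before C4-C2. The forecaster's guess that C4 would attack C2 first, with H2 following, does not hold. Over the whole triangle, the three forming and breaking bonds have made 60% of their change in bond order on average at the transition state.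

Now I need an energy, and its convention: the level is ωB97M-V/def2-TZVP//B3LYP-D3(BJ)/def2-SVP in the gas phase and the energies are given in electronic energy, unless something else is named; a barrier is counted from the separated molecules. The calculation gives a barrier of 21.0 kcal/mol in electronic energy above the separated molecules at ωB97M-V/def2-TZVP//B3LYP-D3(BJ)/def2-SVP in the gas phase. What does each molecule pay to reach its shape in the triangle? According to the calculation, the electronic distortion energy of partner B at B3LYP-D3(BJ)/def2-SVP in the gas phase, 28.5 kcal/mol, is larger than that of partner A, 5.4 kcal/mol. Against that cost stands an electronic interaction energy of -22.4 kcal/mol between the two distorted partners at the transition state at B3LYP-D3(BJ)/def2-SVP in the gas phase.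

I go through the items one by one. On the barrier: the blind forecast of 12.0 kcal/mol for the barrier in electronic energy above the separated molecules at ωB97M-V/def2-TZVP//B3LYP-D3(BJ)/def2-SVP in the gas phase came out 9.0 kcal/mol too low. On C4-C2: the blind forecast of 2.10 Å for C4-C2 at the transition state came out 0.28 Å too short. On C2-H2: the forecast of 1.25 Å for C2-H2 came out 0.29 Å too short. On the place of the saddle point along the path: the blind forecast that the transition state would be central holds: the saddle point is central.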